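`[BH3-:3][NH3+:8].Fc1cccc([CH:1]=[O:5])c1`

The question is what exchanging the 3-fluorophenyl group on C1 for an oxazol-2-yl group does to the barrier of the hydrogen transfer from ammonia borane, `[BH3-:3][NH3+:8]`, to an aldehyde. As drawn, the first member is `[O:5]=[CH:1]c1cccc(F)c1`: a benzene ring stands on C1, with fluorine meta to the point of attachment. The second member is `[O:5]=[CH:1]c1ncco1`: the ring joins C1 through the ring carbon that lies between ring nitrogen and ring oxygen. Each ring is bonded directly to C1, an atom that gains a bond, and O5 sits on the same carbon. From `[BH3-:3][NH3+:8]`, present in both members, H3 leaves B3 for C1 and H8 leaves N8 for O5. Two bonds form, H3-C1 and H8-O5, and two break, B3-H3 and H8-N8, while C1-O5 drops to a single bond.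

The forecaster reasoned that the hydride transfer to C1 would do most to determine the barrier and that a carbon poor in electrons would help it. One would expect a meta fluorine to withdraw inductively and to have a modest effect on the carbonyl. The forecaster thought that the flanking ring nitrogen and ring oxygen would make the oxazol-2-yl group a much stronger electron sink, and it reasoned that C1 would then be markedly more electrophilic than in a benzaldehyde. The forecaster mistakenly thought that a weak favorable contact between the oxazole ring nitrogen and the hydrogens on boron might help as well; those hydrogens are hydridic and do not hydrogen-bond to a nitrogen lone pair. The forecaster concluded that the oxazol-2-yl member would have the lower barrier, and it judged how wide the gap would be.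

The level is ωB97M-V/def2-TZVP//B3LYP-D3(BJ)/def2-SVP in the gas phase and the energies are given in electronic energy, unless something else is named; a barrier is counted from the separated molecules. The blind forecast that the oxazol-2-yl member would have the lower barrier holds: the barrier in electronic energy above the separated molecules at ωB97M-V/def2-TZVP//B3LYP-D3(BJ)/def2-SVP in the gas phase for the oxazol-2-yl member, 4.4 kcal/mol, is lower than that for the 3-fluorophenyl member, 6.1 kcal/mol. As to the size of the gap, the blind forecast of 2.0 kcal/mol for the gap by which the oxazol-2-yl member would lie below the other, both barriers taken in electronic energy above the separated molecules at ωB97M-V/def2-TZVP//B3LYP-D3(BJ)/def2-SVP in the gas phase, came out 0.3 kcal/mol too large, which counts as a hit. In the calculation, the barrier in electronic energy above the separated molecules at ωB97M-V/def2-TZVP//B3LYP-D3(BJ)/def2-SVP in the gas phase of the oxazol-2-yl member lies 1.7 kcal/mol below that of the 3-fluorophenyl member.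

Bond orders are Wiberg bond orders in the IAO basis, at B3LYP-D3(BJ)/def2-SVP. The group stands on C1. The bonds to ask about then are H3-C1 and B3-H3, the two that carry H3. At the transition state of the 3-fluorophenyl member, B3-H3 and H3-C1 are about equally far along, and B3-H3 and H3-C1 are about equally far along at the transition state of the oxazol-2-yl member. Then comes H8, on its way from N8 to O5: H8-O5 and H8-N8 are about equally far along at the transition state of the 3-fluorophenyl member, and H8-O5 and H8-N8 are about equally far along at the transition state of the oxazol-2-yl member. Setting one hydrogen beside the other in the 3-fluorophenyl member, B3-H3 is further along than H8-O5 at the transition state of the 3-fluorophenyl member, and at the transition state of the 3-fluorophenyl member, H8-N8 is less advanced than B3-H3. Between the two members, the two members are about the same in the H8-O5 distance, the H3-C1 distance, the H8-N8 distance, the B3-H3 distance, the mean share of their change in bond order that the four forming and breaking bonds have made and the synchronicity, all at the transition state.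

The step ends in `BN` and the alcohols `OCc1cccc(F)c1` and `OCc1ncco1`. For these end points, the reaction energy in electronic energy between the separate, relaxed molecules of the two sides at ωB97M-V/def2-TZVP//B3LYP-D3(BJ)/def2-SVP in the gas phase for the oxazol-2-yl member, -26.7 kcal/mol, is lower than that for the 3-fluorophenyl member, -21.3 kcal/mol. Finally, the barrier in electronic energy above the separated molecules at B3LYP-D3(BJ)/def2-SVP in the gas phase for the oxazol-2-yl member, -1.1 kcal/mol, is lower than that for the 3-fluorophenyl member, 0.8 kcal/mol.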